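Start with the groups on the reacting atoms in `Br[C:8]([CH:4]=[CH2:5])=[CH2:3].COC(=O)[C:1](CO)=[CH2:9]>>COC(=O)[C@@:1]1(CO)[CH2:3][C:8](Br)=[CH:4][CH2:5][CH2:9]1`. The bromine stands on C8, an inner carbon of the first partner, right next to the methylene end C3. C4 and C5 carry hydrogen alone. On the second partner, C1 bears both the ester group and a hydroxymethyl group, and C9 is a bare methylene end. Which bonds change? C5-C9 and C3-C1 form as new bonds. C4-C8 rises to a double bond, while C8-C3, C5-C4 and C9-C1 each drop to a single bond. The step drawn here, read from left to right, is a Diels-Alder reaction.

What barrier would you expect from these structures? The forecaster reasoned that the ester group would lower the empty orbital of the alkene and speed the addition. It reasoned that the hydroxymethyl group on C1 would hinder the approach of C3. The forecaster thought the bromine would be a weak perturbation in a slightly less favourable orientation. The forecaster concluded that the barrier would sit somewhat above that of an alkene carrying the ester group alone. Two new single bonds in place of two pi bonds should release plenty of energy. The forecaster expected the new quaternary carbon and the lost ester conjugation to trim that gain.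

So how high is the climb? The level is ωB97M-V/def2-TZVP//B3LYP-D3(BJ)/def2-SVP in the gas phase, the energies are given in electronic energy and a barrier is counted from the separated molecules, unless something else is named. The path computed for this step runs through the endo saddle point. The calculation finds a 17.8 kcal/mol barrier above the separated molecules, in electronic energy at ωB97M-V/def2-TZVP//B3LYP-D3(BJ)/def2-SVP in the gas phase. The blind forecast of 21.0 kcal/mol for the barrier in electronic energy above the separated molecules at ωB97M-V/def2-TZVP//B3LYP-D3(BJ)/def2-SVP in the gas phase lies 3.2 kcal/mol over the calculated value.

Now change the kind of energy, one move at a time. With zero-point energy you have a 19.3 kcal/mol barrier above the separated molecules, in electronic energy with zero-point energy at ωB97M-V/def2-TZVP//B3LYP-D3(BJ)/def2-SVP in the gas phase. Enthalpy brings an 18.6 kcal/mol barrier above the separated molecules, in enthalpy at ωB97M-V/def2-TZVP//B3LYP-D3(BJ)/def2-SVP in the gas phase. Next comes a 33.4 kcal/mol barrier above the separated molecules, in free energy (harmonic, 1 atm) at ωB97M-V/def2-TZVP//B3LYP-D3(BJ)/def2-SVP in the gas phase.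

What does the treatment of low modes after Grimme do? It places each vibration's entropy between that of a harmonic oscillator and that of a free rotor, the closer to the rotor the softer the vibration. That treatment yields a 33.9 kcal/mol barrier above the separated molecules, in free energy (low modes after Grimme, 1 atm) at ωB97M-V/def2-TZVP//B3LYP-D3(BJ)/def2-SVP in the gas phase. Change the standard state and you reach a 31.5 kcal/mol barrier above the separated molecules, in free energy (harmonic, 1 M) at ωB97M-V/def2-TZVP//B3LYP-D3(BJ)/def2-SVP in the gas phase. The two changes combined give a 32.0 kcal/mol barrier above the separated molecules, in free energy (low modes after Grimme, 1 M) at ωB97M-V/def2-TZVP//B3LYP-D3(BJ)/def2-SVP in the gas phase.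

From where do you count? Take the other starting point and you get a 20.8 kcal/mol barrier above the complex of the two partners, in electronic energy at ωB97M-V/def2-TZVP//B3LYP-D3(BJ)/def2-SVP in the gas phase. The same start in free energy gives a 24.9 kcal/mol barrier above the complex of the two partners, in free energy (harmonic, 1 M) at ωB97M-V/def2-TZVP//B3LYP-D3(BJ)/def2-SVP in the gas phase.

Where does the step lead? The step has a -48.9 kcal/mol reaction energy between the separate, relaxed molecules of the two sides, in electronic energy at ωB97M-V/def2-TZVP//B3LYP-D3(BJ)/def2-SVP in the gas phase. The blind forecast of -38.0 kcal/mol for the reaction energy in electronic energy between the separate, relaxed molecules of the two sides at ωB97M-V/def2-TZVP//B3LYP-D3(BJ)/def2-SVP in the gas phase lies 10.9 kcal/mol over the calculated value. The path has a -44.2 kcal/mol reaction energy between the minima at the two ends of the path, in electronic energy at ωB97M-V/def2-TZVP//B3LYP-D3(BJ)/def2-SVP in the gas phase. You also find a -41.5 kcal/mol reaction energy between the minima at the two ends of the path, in electronic energy at B3LYP-D3(BJ)/def2-SVP in the gas phase.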